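Start with what hangs on the reacting atoms: `COC(=O)C[C:2]([C:7](C)=[CH2:9])=[N+:8]=[N-:6]>>COC(=O)C[C:2]1=[C:7](C)[CH2:9][N:6]=[N:8]1`. C2 carries the diazo group, with N8 bonded to it and N6 at the outer end, and it also carries a methylene arm that runs to the methyl ester. Next to C2 stands C7, with a methyl group and a double bond to C9, a methylene end. The chain C9, C7, C2, N8, N6 has two open ends, so a bond from C9 to N6 closes a five-membered ring.

As drawn, from left to right, this step is a 1,5-electrocyclisation of a vinyldiazo compound to a 3H-pyrazole.

In the drawing, C9-N6 forms, C9-C7 and C2-N8 drop to single bonds and C7-C2 rises to a double bond. The ester arm and the methyl group stay on their carbons, and both nitrogens end up in the ring.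

What does this cost? How high is the saddle point on the way, and how far does that figure move from one kind of energy to the next? How much energy comes out at the end?

One convention before any figure: read every energy as electronic energy at ωB97M-V/def2-TZVP on geometries from B3LYP-D3(BJ)/def2-SVP in the gas phase unless the sentence names something else, and every barrier as measured from the reactant at its lowest located minimum. For this step the calculation finds a barrier of 25.4 kcal/mol at ωB97M-V/def2-TZVP//B3LYP-D3(BJ)/def2-SVP in the gas phase, in electronic energy, above the reactant at its lowest located minimum. Everything below starts from that bare electronic figure.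

Zero-point energy is the next term to bring in, and with it the step has a barrier of 24.1 kcal/mol at ωB97M-V/def2-TZVP//B3LYP-D3(BJ)/def2-SVP in the gas phase, in electronic energy with zero-point energy, above the reactant at its lowest located minimum.

The enthalpy of activation is the difference in heat content between the transition state and the reactant, with zero-point energy and thermal motion counted in. Our step comes out with a barrier of 23.6 kcal/mol at ωB97M-V/def2-TZVP//B3LYP-D3(BJ)/def2-SVP in the gas phase, in enthalpy, above the reactant at its lowest located minimum. Going from electronic energy to enthalpy at B3LYP-D3(BJ)/def2-SVP in the gas phase lowers the barrier, counted from the reactant at its lowest located minimum, by 1.8 kcal/mol.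

Next comes a barrier of 24.8 kcal/mol at ωB97M-V/def2-TZVP//B3LYP-D3(BJ)/def2-SVP in the gas phase, in free energy (harmonic, 1 atm), above the reactant at its lowest located minimum. Going from electronic energy to free energy (harmonic, 1 atm) at B3LYP-D3(BJ)/def2-SVP in the gas phase moves the barrier, counted from the reactant at its lowest located minimum, by 0.6 kcal/mol, which counts as about the same. With the low modes treated separately, the step has a barrier of 24.6 kcal/mol at ωB97M-V/def2-TZVP//B3LYP-D3(BJ)/def2-SVP in the gas phase, in free energy (low modes after Grimme, 1 atm), above the reactant at its lowest located minimum.

The standard state is the last thing to change. The harmonic route then arrives at a barrier of 24.8 kcal/mol at ωB97M-V/def2-TZVP//B3LYP-D3(BJ)/def2-SVP in the gas phase, in free energy (harmonic, 1 M), above the reactant at its lowest located minimum. The low-mode route arrives at a barrier of 24.6 kcal/mol at ωB97M-V/def2-TZVP//B3LYP-D3(BJ)/def2-SVP in the gas phase, in free energy (low modes after Grimme, 1 M), above the reactant at its lowest located minimum.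

The path ends at the ring compound `COC(=O)CC1=C(C)CN=N1`. The step has a reaction energy of -18.1 kcal/mol at ωB97M-V/def2-TZVP//B3LYP-D3(BJ)/def2-SVP in the gas phase, in electronic energy, between the minima at the two ends of the path. The calculation also reports a reaction energy of -11.6 kcal/mol at B3LYP-D3(BJ)/def2-SVP in the gas phase, in electronic energy, between the minima at the two ends of the path.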